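Take the reaction as drawn, `[CH2:6]=[N+:7]=[N-:9].C[C:8]([N+](=O)[O-])=[CH2:5]>>C[C@@:8]1([N+](=O)[O-])[CH2:6][N:7]=[N:9][CH2:5]1`, and read off what sits on the reacting atoms. In the alkene, C8 carries a nitro group and a methyl group, and its double-bond partner C5 is a bare methylene end with two hydrogens. In the diazo compound, C6 is a methylene end with two hydrogens as well. C6 is double-bonded to N7, and N7 is double-bonded to the terminal nitrogen N9. N7 carries the formal plus charge and N9 the formal minus charge. As drawn, from left to right, this step is a 1,3-dipolar cycloaddition of a diazo compound to an alkene.

The diazo compound `[CH2:6]=[N+:7]=[N-:9]` brings three atoms in a row, C6, N7 and N9, and the alkene `[CH2:5]=[C:8](C)[N+](=O)[O-]` brings two, C8 and C5. Two bonds form, one at each end of the three-atom chain. The carbon end of the diazo compound goes to the alkene carbon that holds the nitro group: C6-C8 is a new bond. The terminal nitrogen goes to the methylene end of the alkene: N9-C5 is a new bond. C6-N7 drops to a single bond, and C8-C5 drops to a single bond.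

The product `C[C:8]1([N+](=O)[O-])[CH2:6][N:7]=[N:9][CH2:5]1` is a five-membered ring, with a nitrogen-nitrogen double bond between N7 and N9 and with the formal charges on those two atoms gone. C5 and C6 are now ring methylene groups, each with its two hydrogens. C8 now holds four groups: the nitro group, the methyl group, C6 and C5.

Gas phase, electronic energies, barriers from the separated molecules; the geometries come from B3LYP-D3(BJ)/def2-SVP. At M06-2X/def2-TZVP this step's barrier is 13.8 kcal/mol, at ωB97M-V/def2-TZVP 13.1 kcal/mol: a move by -0.7 kcal/mol. Eight of ten of the 633 steps of its class computed alike show a move between -2.0 kcal/mol and -0.9 kcal/mol, with a median of -1.5 kcal/mol: this step lies over the upper end of that span. Add the class's median to a barrier at M06-2X/def2-TZVP: in eight of ten or more of these steps the sum lay within 0.6 kcal/mol of the barrier at ωB97M-V/def2-TZVP; on a next step of the class allow for as much. This step's own sum, 12.3 kcal/mol, misses its barrier at ωB97M-V/def2-TZVP by 0.8 kcal/mol: more than the allowance.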